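`N#CC[N:7]=[N+:5]=[N-:6].COC[CH:1]=[C:3](C)C`

Start with the ring of reacting atoms at the saddle point, the five atoms N7, N5, N6, C3 and C1, and find them in the step as drawn: `N#CC[N:7]=[N+:5]=[N-:6].COC[CH:1]=[C:3](C)C>>COC[C@H:1]1[N:7](CC#N)[N:5]=[N:6][C:3]1(C)C`. What do you see on the left? N7, N5 and N6 are the three nitrogens of the azide chain, and N7 carries the cyanomethyl group. C1 and C3 are the two alkene carbons: C1 bears one hydrogen and the methoxymethyl group, while C3 bears two methyl groups. And on the right? N7 is bonded to C1 and N6 to C3, so a ring of five atoms closes. Two bonds form, N7-C1 and N6-C3. C1-C3 drops to a single bond, and so does N7-N5. The step drawn here, read from left to right, is a 1,3-dipolar cycloaddition of an azide to an alkene.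

Now the geometry. The saddle point and the minima on both sides were optimised at B3LYP-D3(BJ)/def2-SVP in the gas phase, and every other level you meet here is a single point on those geometries. So you have two questions. How high is the barrier of this step, and how far does that number differ from level to level? One convention comes before any number: unless the sentence names something else, read every energy as electronic energy at B3LYP-D3(BJ)/def2-SVP in the gas phase and every barrier as measured from the separated molecules.

Begin with B3LYP/6-31G(d). What does that change do to the barrier? In electronic energy in the gas phase, the change from B3LYP-D3(BJ)/def2-SVP to B3LYP/6-31G(d)//B3LYP-D3(BJ)/def2-SVP raises the barrier, counted from the separated molecules, by 9.2 kcal/mol. Next, change the basis set alone in the name of the geometry's level, which brings you to B3LYP-D3(BJ)/def2-TZVP. In electronic energy in the gas phase, the change from B3LYP-D3(BJ)/def2-SVP to B3LYP-D3(BJ)/def2-TZVP//B3LYP-D3(BJ)/def2-SVP raises the barrier, counted from the separated molecules, by 5.5 kcal/mol. Now change the functional and keep the basis set: what about PBE0-D3(BJ)/def2-SVP? In electronic energy in the gas phase, the change from B3LYP-D3(BJ)/def2-SVP to PBE0-D3(BJ)/def2-SVP//B3LYP-D3(BJ)/def2-SVP moves the barrier, counted from the separated molecules, by 0.7 kcal/mol: the two values count as about the same. Then change both, and you arrive at PBE0-D3(BJ)/def2-TZVP. In electronic energy in the gas phase, the change from B3LYP-D3(BJ)/def2-SVP to PBE0-D3(BJ)/def2-TZVP//B3LYP-D3(BJ)/def2-SVP raises the barrier, counted from the separated molecules, by 5.6 kcal/mol.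

Now the barriers themselves, in the same order of levels. One set of structures, the saddle point and the minima on both sides as optimised at B3LYP-D3(BJ)/def2-SVP, gives a barrier in electronic energy above the separated molecules in the gas phase of 7.4 kcal/mol at B3LYP-D3(BJ)/def2-SVP, 16.6 kcal/mol at B3LYP/6-31G(d), 12.9 kcal/mol at B3LYP-D3(BJ)/def2-TZVP, 8.1 kcal/mol at PBE0-D3(BJ)/def2-SVP and 13.0 kcal/mol at PBE0-D3(BJ)/def2-TZVP.

What about the two ends of the step, the separated azide and alkene on one side and the ring on the other? Take the levels once more, starting from the geometry's own. There the calculation arrives at a reaction energy of -35.6 kcal/mol between the separate, relaxed molecules of the two sides, in electronic energy at B3LYP-D3(BJ)/def2-SVP in the gas phase. The next two levels give a reaction energy of -26.6 kcal/mol between the separate, relaxed molecules of the two sides, in electronic energy at B3LYP/6-31G(d)//B3LYP-D3(BJ)/def2-SVP in the gas phase and a reaction energy of -27.0 kcal/mol between the separate, relaxed molecules of the two sides, in electronic energy at B3LYP-D3(BJ)/def2-TZVP//B3LYP-D3(BJ)/def2-SVP in the gas phase. The remaining two give a reaction energy of -42.6 kcal/mol between the separate, relaxed molecules of the two sides, in electronic energy at PBE0-D3(BJ)/def2-SVP//B3LYP-D3(BJ)/def2-SVP in the gas phase and a reaction energy of -35.7 kcal/mol between the separate, relaxed molecules of the two sides, in electronic energy at PBE0-D3(BJ)/def2-TZVP//B3LYP-D3(BJ)/def2-SVP in the gas phase.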